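`C[C:3]#[N+:5][CH2-:9].C1CC1[N:7]=[CH2:6]`

A methyl group sits on C3 and a cyclopropyl group on N7 in the step as drawn, `C[C:3]#[N+:5][CH2-:9].C1CC1[N:7]=[CH2:6]>>C[C:3]1=[N:5][CH2:9][N:7](C2CC2)[CH2:6]1`. The step drawn here, read from left to right, is a 1,3-dipolar cycloaddition of a nitrile ylide to an imine. The ylide `[CH2-:9][N+:5]#[C:3]C` carries a formal positive charge on N5 and a formal negative charge on C9, a methylene end, and N5 bears a triple bond to the carbon that holds the methyl group. The imine `[CH2:6]=[N:7]C1CC1` has a double bond between N7 and C6, and C6 is a second methylene end. The product `C[C:3]1=[N:5][CH2:9][N:7](C2CC2)[CH2:6]1` is one neutral molecule with a five-membered ring of C3, N5, C9, N7 and C6. C3-C6 forms as a new bond, and C9-N7 closes the ring. C6-N7 drops to a single bond, and the triple bond of the ylide appears as a carbon-nitrogen double bond in the product. No bond is drawn as broken outright, and both formal charges are gone. Everything here is at B3LYP-D3(BJ)/def2-SVP in the gas phase, the geometries and harmonic frequencies too; in this class two molecules become one; the two reaction energies told here are taken between the separate, relaxed molecules of the two sides, as the product side's energy less the reactant side's. The correction of this step is +5.6 kcal/mol: its reaction energy is -63.5 kcal/mol in electronic energy and -57.9 kcal/mol with zero-point energy. The correction is a change in zero-point energy, the energy that every vibration keeps even at absolute zero: two molecules end as one, so free motion has turned into further vibrations, and the product side holds more zero-point energy. Leaving the class aside and counting all 22,029 computed steps in which two molecules become one, none larger than 28 non-hydrogen atoms, around a median of +4.5 kcal/mol, four in five of the corrections lie from +3.4 kcal/mol to +5.6 kcal/mol; without a class to go by, the estimate is the electronic reaction energy plus 4.5 kcal/mol, give or take 1.1 kcal/mol. That margin comes from the classes counted, most of them cycloadditions, and holds less often outside them. For the 45 steps counted in this class alone the correction has a median of +5.9 kcal/mol and spans +5.7 kcal/mol to +6.5 kcal/mol in four cases of five; the step told here stands under that range. To estimate the reaction energy with zero-point energy of a further step of this class, add 5.9 kcal/mol to its electronic reaction energy and allow 0.6 kcal/mol, as far as that range reaches from the median; what the margin covers is the correction's spread, not the error of a reaction energy. Here the rule by the count of molecules yields -59.0 kcal/mol and the calculation -57.9 kcal/mol: a gap of 1.1 kcal/mol, inside that rule's margin of 1.1 kcal/mol. With the class known, -63.5 kcal/mol plus 5.9 kcal/mol comes to -57.6 kcal/mol, which leaves 0.3 kcal/mol to the computed -57.9 kcal/mol, inside the class's margin of 0.6 kcal/mol; of the two the class's rule lands nearer; since the class's margin is the longer side of the class's range, a step beyond the end nearer the median can still lie inside that margin.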